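Drawing first, `N/[CH:7]=[C:5](\N)C[C:3](=O)[OH:9]>>N[C@@H:7]([OH:9])[C@@:5]1(N)C[C:3]1=O`: C7 and C5 are the two ends of a carbon-carbon double bond, each carrying an amino group, C7 with one hydrogen as well, and C5 is tied through a methylene carbon to C3, the carbon of a carboxylic acid whose hydroxyl oxygen is O9. A carbon-carbon bond forms, a carbon-oxygen bond forms, a carbon-oxygen bond breaks and a carbon-carbon double bond becomes a single bond: this pattern the step shares with the other members of its class, steps that start from one molecule, all from a public data set, all recomputed alike. The class takes in which changing bonds share an atom and leaves out all else in a structure; in size the members go up to 10 non-hydrogen atoms.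

The reactant is one open chain. At the acid carbon, C3-O9 breaks and C3-C5 forms, which turns the acid group into a ketone carbonyl. O9 goes over to the other end of the alkene: C7-O9 forms, and C5-C7 drops to a single bond. At the saddle point the reacting atoms C3, C5, C7 and O9 form a ring of four atoms. The product is a cyclopropanone, its new three-membered ring made of C3, C5 and the methylene carbon, with C3 as the ketone carbon. C5 now bears an amino group and the side carbon C7 on top of its two ring bonds, and C7 is a saturated carbon bearing a hydrogen, an amino group and the hydroxyl group of O9.

Counted from the minimum at the reactant end of the path: electronic energies, gas phase, geometries from B3LYP-D3(BJ)/def2-SVP throughout. This step's barrier reads 75.1 kcal/mol at M06-2X/def2-TZVP and 73.1 kcal/mol at ωB97M-V/def2-TZVP, a move by -2.0 kcal/mol. Of its class 125 steps are computed alike: for them that move has a median of -2.7 kcal/mol, and eight of ten lie between -3.8 kcal/mol and -1.8 kcal/mol: this step lies inside that span. The rule to carry over to a next step of this class computed alike: barrier at M06-2X/def2-TZVP plus the class's median gives the barrier at ωB97M-V/def2-TZVP, within 1.1 kcal/mol for eight of ten or more of the steps counted. With nothing added this step's barriers at M06-2X/def2-TZVP and at ωB97M-V/def2-TZVP lie 2.0 kcal/mol apart; with the median added the sum reads 72.4 kcal/mol and misses by 0.7 kcal/mol: within the allowance. The 125 steps counted include this step.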